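Look at the reaction as drawn, and at what sits on its reacting atoms: `C/[CH:4]=[CH:7]/[CH:6]=[CH2:5].O=C1C[C:9](=[CH2:8])C(=O)O1>>C[C@H:4]1[CH:7]=[CH:6][CH2:5][CH2:8][C@:9]12CC(=O)OC2=O`. The step drawn here, read from left to right, is a Diels-Alder reaction.

What do you see at the two ends of the diene? C4 carries a methyl group, and C5 is a bare methylene end. The diene is a chain of five carbons, with the double bonds C7-C4 and C5-C6 joined through the single bond C6-C7. And the partner? It is a cyclic anhydride: a five-membered ring of four carbons and one oxygen, with a carbonyl group on each side of that oxygen. C9 is a ring carbon between one carbonyl carbon and a ring methylene group, and it holds the methylene end C8 by a double bond outside the ring.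

The product side has one molecule. Which bonds are new? C5-C8 and C4-C9 form, and they close a six-membered ring of C4, C7, C6, C5, C8 and C9. What is gone? C7-C4 drops to a single bond, C5-C6 drops to a single bond, and C8-C9 drops to a single bond. C6-C7 rises to a double bond. You will find C9 shared by the new ring and the anhydride ring, and the product is drawn with a set configuration at C4 and at C9.

Reaction energies are differences between the separate, relaxed molecules of the two sides; all energies are electronic energies in the gas phase; the geometries come from B3LYP-D3(BJ)/def2-SVP and stay the same at both levels. For this step the calculation gives a reaction energy of -31.8 kcal/mol at B3LYP/def2-SVP and of -43.2 kcal/mol at B3LYP-D3(BJ)/def2-SVP; that is a shift of -11.4 kcal/mol. Within the class, over 4,069 counted steps, the median shift is -9.3 kcal/mol and eight of ten fall between -11.3 kcal/mol and -7.7 kcal/mol; this step is among those counted and lies under that span. For a further step of this class, take 9.3 kcal/mol off its reaction energy at B3LYP/def2-SVP to estimate the one at B3LYP-D3(BJ)/def2-SVP; 2.0 kcal/mol is the margin, as far as that span reaches from the median; the margin is on the shift between the two levels alone, not on how accurate either level is. Worked on this step, -31.8 kcal/mol less 9.3 kcal/mol makes -41.1 kcal/mol; at B3LYP-D3(BJ)/def2-SVP the calculation gives -43.2 kcal/mol, 2.1 kcal/mol away, outside the margin.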